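`FC(F)(F)[C:4]#[N+:6][O-:8].C[C:3](C)=[CH:1]c1ccoc1`

C4 is bonded to the trifluoromethyl group and to N6, and N6 carries O8. On the other molecule, C1 and C3 share the double bond: C3 carries two methyl groups, C1 carries one hydrogen and the furyl ring. The step as drawn: `FC(F)(F)[C:4]#[N+:6][O-:8].C[C:3](C)=[CH:1]c1ccoc1>>C[C:3]1(C)[O:8][N:6]=[C:4](C(F)(F)F)[C@@H:1]1c1ccoc1`. The step drawn here, read from left to right, is a 1,3-dipolar cycloaddition of a nitrile oxide to an alkene. Two bonds form, C4-C1 and O8-C3, and O8, N6, C4, C1 and C3 end up in one ring.

How high should the climb be? The forecaster reasoned that the trifluoromethyl group would draw electron density off the dipole and lower its frontier orbitals. It reasoned that the two methyls and the furyl ring would make the alkene electron-rich. The forecaster expected that pairing to ease the barrier. It also expected the gem-dimethyl group to add some cost, and it expected the furyl ring to lose conjugation. For the reaction energy, the forecaster reasoned that the step would trade a carbon-carbon pi bond and a carbon-nitrogen pi-type bond for a new carbon-carbon bond and a new carbon-oxygen bond. It expected the trifluoromethyl group and the lost furyl conjugation to trim the energy released. It also expected the gem-dimethyl effect to help ring closure.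

Now the energies. The level is ωB97M-V/def2-TZVP//B3LYP-D3(BJ)/def2-SVP in the gas phase, the energies are given in electronic energy and a barrier is counted from the separated molecules, unless something else is named. For the climb to the saddle point, the calculation gives an 11.6 kcal/mol barrier at ωB97M-V/def2-TZVP//B3LYP-D3(BJ)/def2-SVP in the gas phase, in electronic energy, above the separated molecules. The blind forecast of 10.0 kcal/mol for the barrier in electronic energy above the separated molecules at ωB97M-V/def2-TZVP//B3LYP-D3(BJ)/def2-SVP in the gas phase came out 1.6 kcal/mol too low, which counts as a hit.

That is one kind of energy among several. Zero-point energy is the vibrational energy a molecule keeps even in its lowest state. With it included, the saddle point stands at a 12.2 kcal/mol barrier at ωB97M-V/def2-TZVP//B3LYP-D3(BJ)/def2-SVP in the gas phase, in electronic energy with zero-point energy, above the separated molecules. Enthalpy gives an 11.8 kcal/mol barrier at ωB97M-V/def2-TZVP//B3LYP-D3(BJ)/def2-SVP in the gas phase, in enthalpy, above the separated molecules. Free energy gives a 26.3 kcal/mol barrier at ωB97M-V/def2-TZVP//B3LYP-D3(BJ)/def2-SVP in the gas phase, in free energy (harmonic, 1 atm), above the separated molecules. The low-mode treatment gives a 26.2 kcal/mol barrier at ωB97M-V/def2-TZVP//B3LYP-D3(BJ)/def2-SVP in the gas phase, in free energy (low modes after Grimme, 1 atm), above the separated molecules. Changing the standard state gives a 24.4 kcal/mol barrier at ωB97M-V/def2-TZVP//B3LYP-D3(BJ)/def2-SVP in the gas phase, in free energy (harmonic, 1 M), above the separated molecules. Both changes at once give a 24.3 kcal/mol barrier at ωB97M-V/def2-TZVP//B3LYP-D3(BJ)/def2-SVP in the gas phase, in free energy (low modes after Grimme, 1 M), above the separated molecules.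

Next, the same geometries at other levels. With the saddle point and the minima on both sides kept as optimised at B3LYP-D3(BJ)/def2-SVP, the barrier in electronic energy above the separated molecules in the gas phase comes to 6.2 kcal/mol at B3LYP-D3(BJ)/def2-SVP, 14.6 kcal/mol at M06-2X/def2-TZVP, 11.0 kcal/mol at ωB97X-D/6-311+G(d,p), 10.2 kcal/mol at ωB97X-D/def2-SVP and 11.6 kcal/mol at ωB97M-V/def2-TZVP. Measured against the geometry's own level, in electronic energy in the gas phase, the change from B3LYP-D3(BJ)/def2-SVP to ωB97X-D/def2-SVP//B3LYP-D3(BJ)/def2-SVP raises the barrier, counted from the separated molecules, by 4.0 kcal/mol. Next, in electronic energy in the gas phase, the change from B3LYP-D3(BJ)/def2-SVP to ωB97X-D/6-311+G(d,p)//B3LYP-D3(BJ)/def2-SVP raises the barrier, counted from the separated molecules, by 4.8 kcal/mol. Third, in electronic energy in the gas phase, the change from B3LYP-D3(BJ)/def2-SVP to M06-2X/def2-TZVP//B3LYP-D3(BJ)/def2-SVP raises the barrier, counted from the separated molecules, by 8.4 kcal/mol.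

Continuum solvent comes in at the end. To begin with, going from the gas phase to a conductor-like polarizable continuum model of toluene at B3LYP-D3(BJ)/def2-SVP, in electronic energy, moves the barrier, counted from the separated molecules, by 0.5 kcal/mol: the two values count as about the same. With the second model of that solvent, going from the gas phase to the SMD (solvation model based on density) continuum model of toluene at B3LYP-D3(BJ)/def2-SVP, in electronic energy, raises the barrier, counted from the separated molecules, by 1.7 kcal/mol. For the other solvent, going from the gas phase to a conductor-like polarizable continuum model of acetonitrile at B3LYP-D3(BJ)/def2-SVP, in electronic energy, moves the barrier, counted from the separated molecules, by 1.0 kcal/mol: the two values count as about the same. And with its second model, going from the gas phase to the SMD (solvation model based on density) continuum model of acetonitrile at B3LYP-D3(BJ)/def2-SVP, in electronic energy, raises the barrier, counted from the separated molecules, by 1.4 kcal/mol.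

Where does the step lead? The geometry's own level gives a reaction energy of -40.2 kcal/mol at B3LYP-D3(BJ)/def2-SVP in the gas phase, in electronic energy, between the minima at the two ends of the path. The path closes with a reaction energy of -51.2 kcal/mol at ωB97M-V/def2-TZVP//B3LYP-D3(BJ)/def2-SVP in the gas phase, in electronic energy, between the minima at the two ends of the path. The two sides show a reaction energy of -58.4 kcal/mol at ωB97M-V/def2-TZVP//B3LYP-D3(BJ)/def2-SVP in the gas phase, in electronic energy, between the separate, relaxed molecules of the two sides. The blind forecast of -45.0 kcal/mol for the reaction energy in electronic energy between the separate, relaxed molecules of the two sides at ωB97M-V/def2-TZVP//B3LYP-D3(BJ)/def2-SVP in the gas phase came out 13.4 kcal/mol too high.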